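In `C[N+:6](=[CH2:1])[CH2-:2].c1csc([C:9]#[CH:3])c1>>C[N:6]1[CH2:1][CH:3]=[C:9](c2cccs2)[CH2:2]1`, the reacting carbons C1 and C2 are two methylene ends on N6, which also bears a methyl group, and the reacting alkyne carbons are C3, which carries one hydrogen, and C9, which carries a thiophene ring through the ring carbon next to sulfur. As drawn, from left to right, this step is a 1,3-dipolar cycloaddition of an azomethine ylide to an alkyne. Two molecules stand on the left. The azomethine ylide `[CH2:1]=[N+:6]([CH2-:2])C` is drawn with a double bond from N6 to C1, a single bond from N6 to C2, a formal positive charge on N6 and a formal negative charge on C2. The alkyne `[CH:3]#[C:9]c1cccs1` is a thiophene with an ethynyl group, in which C3 and C9 share a triple bond. One molecule stands on the right: `C[N:6]1[CH2:1][CH:3]=[C:9](c2cccs2)[CH2:2]1`, with a ring of five atoms in the order N6, C1, C3, C9, C2. C1-C3 forms and C2-C9 forms. C1-N6 drops to a single bond, and C3-C9 drops to a double bond. No bond breaks as drawn. The formal charges on N6 and C2 are absent from the product side. A reaction energy is the difference between the separate, relaxed molecules of the two sides; only the level of the energy changes: the geometries are those of B3LYP-D3(BJ)/def2-SVP; the energies are electronic, in the gas phase. This step's reaction energy reads -87.2 kcal/mol at B3LYP-D3(BJ)/def2-SVP and -88.6 kcal/mol at ωB97M-V/def2-TZVP; that is a shift of -1.4 kcal/mol. In this class, with 482 steps counted, the shift has a median of -3.8 kcal/mol, eight of ten from -5.5 kcal/mol to -1.4 kcal/mol; this step is among those counted and lies at the upper end of that span. With a further step of this class in hand, take 3.8 kcal/mol off the value at B3LYP-D3(BJ)/def2-SVP, and the result estimates its reaction energy at ωB97M-V/def2-TZVP, with a margin of 2.4 kcal/mol, that span's farthest reach from its median; the margin tells how well the one level can stand in for the other in this class, not how accurate either is. Worked on this step, -87.2 kcal/mol less 3.8 kcal/mol makes -91.0 kcal/mol; at ωB97M-V/def2-TZVP the calculation gives -88.6 kcal/mol, a gap of 2.4 kcal/mol, inside the margin.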